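Bonds to make and break in `C[c:5]1[n:6][c:8](N)[c:2](C)[n:4]1C>>C[C:5]1=[N:6][C:8]1(N)/[C:2](C)=[N:4]/C`: C8-C5 forms and N4-C5 breaks. A class here gathers steps in which the same bonds change; in this step a carbon-carbon bond forms, an aromatic carbon-nitrogen bond breaks, two aromatic carbon-nitrogen bonds become double bonds, an aromatic carbon-carbon bond becomes a single bond and an aromatic carbon-nitrogen bond becomes a single bond; its fellow members are steps that start from one molecule, from two public data sets, recomputed here. Of a structure only the changing bonds, and which of them have an atom in common, decide on membership; 9 non-hydrogen atoms is the largest member's size.

The reactant is an imidazole, a five-membered ring with the atoms C5, N6, C8, C2 and N4 in that order. N4 carries a methyl group and N6 has no substituent. C5 stands between these two nitrogens and carries a methyl group of its own. C8 carries the amino group, and its ring neighbour C2 carries the third methyl group. The new bond C8-C5 joins two ring carbons across N6, and N4-C5 is the ring bond that is lost. C8-C2 drops to a single bond and C8-N6 drops to a single bond. N4-C2 rises to a double bond and C5-N6 rises to a double bond. The product is again one molecule, with a three-membered ring of C5, N6 and C8 in place of the imidazole. In that ring C5 bears a methyl group and a double bond to N6. C8 now has four single bonds: to N6, to C5, to the amino nitrogen and to C2. C2 stands outside the ring as the carbon of an open-chain imine, bearing a methyl group and doubly bonded to N4, whose remaining bond goes to its methyl group.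

In this class one molecule passes through the saddle point; level, geometries and harmonic frequencies: B3LYP-D3(BJ)/def2-SVP; an ideal gas, 298.15 K, 1 atm; barriers count from the minimum at the reactant end of the path. The Gibbs free energy of activation is the electronic barrier plus the changes in zero-point energy and thermal enthalpy, plus the entropy term, which is minus the temperature times the change in entropy. The electronic barrier of this step, 99.7 kcal/mol, becomes 95.3 kcal/mol in free energy: the correction amounts to -4.4 kcal/mol. One molecule keeps its translation and nearly all its rotation: the entropy term alone comes to -0.6 kcal/mol. The class is counted over 51 steps: their median correction is -4.2 kcal/mol, and four in five of them fall between -5.1 kcal/mol and -3.2 kcal/mol; the step told here lies inside that range. Taking 4.2 kcal/mol off the electronic barrier of each of these steps gave the one in free energy to within 1.0 kcal/mol in at least four cases in five: the margin to keep. 99.7 kcal/mol less 4.2 kcal/mol leaves 95.5 kcal/mol; computed: 95.3 kcal/mol; the gap, 0.2 kcal/mol, lies inside the margin.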